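The drawing `O=[S@@:4](c1ccccc1Cl)[O:8][CH2:5][CH:3]=[CH2:6]>>O=[S@:4](c1ccccc1Cl)([CH2:6][CH:3]=[CH2:5])=[O:8]` places the reacting atoms on a sulfur centre and an allyl chain. As drawn, from left to right, this step is a [2,3] rearrangement of an allyl sulfinate to an allyl sulfone. In the reactant, S4 is drawn with a defined configuration and carries three groups: an unlabelled doubly bonded oxygen, a phenyl ring with chlorine on the carbon ortho to the sulfur-bearing carbon, and the singly bonded O8. O8 links S4 to the methylene carbon C5; C5 is bonded to the methine carbon C3, and C3 is doubly bonded to the terminal methylene carbon C6. None of these three chain carbons bears a substituent beyond the link to O8 at C5. In the product, C6 is the methylene carbon on sulfur, C5 is the terminal methylene carbon, and S4 carries two doubly bonded oxygens, one of them O8. Between these two structures, the new bond C6-S4 forms and C5-O8 breaks. O8-S4 rises to a double bond. C3-C5 rises to a double bond, and C6-C3 drops to a single bond. One level serves throughout, B3LYP-D3(BJ)/def2-SVP, and the energies are electronic; every barrier is taken from the reactant at its lowest located minimum; the structures are the gas-phase ones throughout, and a solvent model is laid on them in single-point calculations. In the gas phase this step's barrier is 34.4 kcal/mol; in a conductor-like polarizable continuum model of acetonitrile it is 32.0 kcal/mol; that makes a shift of -2.4 kcal/mol. Looking at all 96 counted steps of this class, this change of medium moves the barrier by -3.2 kcal/mol in the median; -4.4 kcal/mol to -2.5 kcal/mol covers eight of ten steps; this step is one of the counted; it lies above that span. If a further step of this class is in question, the estimate of the barrier in the conductor-like model of acetonitrile is the value in the gas phase less 3.2 kcal/mol; the margin on that is 1.2 kcal/mol, the farthest that the span runs from its median; what the margin covers is the shift's spread among the counted steps, not a model's error. This step's barrier by the rule is 34.4 kcal/mol less 3.2 kcal/mol, which is 31.2 kcal/mol; the calculation in the conductor-like model of acetonitrile gives 32.0 kcal/mol, a distance of 0.8 kcal/mol, inside the margin; the barrier in the gas phase, left as it is, lies 2.4 kcal/mol from the value computed in the conductor-like model of acetonitrile; the margin goes by the span's longer side, so a step past the end that lies nearer the median may still be inside it.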